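Which bonds are made and broken in `O=[C:3]=[CH2:9].CC(C)(C)[CH:6]=[C:1]=O>>CC(C)(C)[C@H:6]1[C:3](=O)[CH2:9][C:1]1=O`, and how does the shift of this step stand in its class? Two bonds form, C9-C1 and C3-C6. None breaks outright: C9-C3 drops to a single bond, and C6-C1 drops to a single bond. The step drawn here, read from left to right, is a [2+2] cycloaddition of two ketenes to a cyclobutane-1,3-dione.

One reactant, `O=[C:3]=[CH2:9]`, is the parent ketene: C9 is a methylene end with two hydrogens, double-bonded to C3, and C3 is double-bonded in turn to its oxygen. The other reactant, `CC(C)(C)[CH:6]=[C:1]=O`, is tert-butylketene: C6 carries one hydrogen and a tert-butyl group and is double-bonded to C1, and C1 is double-bonded to its oxygen. The product, `CC(C)(C)[CH:6]1[C:3](=O)[CH2:9][C:1]1=O`, is a four-membered carbocycle with two ketone groups. Its ring runs from C6 to C3, on to C9, on to C1 and back to C6. C3 and C1 are the ketone carbons, each bonded to two ring neighbours and an oxygen. C9 stands between them as a methylene group. C6, on the other side, bears the hydrogen and the tert-butyl group, and it is drawn with a stereo mark in the reaction but is not a stereocentre, since only the atom labels tell its ring neighbours apart. The new bond C9-C1 joins the methylene end of the parent ketene to the carbonyl carbon of tert-butylketene, and the new bond C3-C6 joins the carbonyl carbon of the parent ketene to the substituted end of tert-butylketene.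

One set of geometries, optimised at B3LYP-D3(BJ)/def2-SVP, serves both levels; by reaction energy is meant the difference between the separate, relaxed molecules of the two sides; the energies are electronic, in the gas phase. From B3LYP/def2-SVP to B3LYP-D3(BJ)/def2-SVP this step's reaction energy goes from -23.0 kcal/mol to -29.0 kcal/mol: a shift of -6.0 kcal/mol. For this class (52 counted steps), shifts run from -7.9 kcal/mol to -5.2 kcal/mol in eight cases of ten, with a median of -7.3 kcal/mol; this step is not among those counted; it lies inside that span. As to a further step of the class, take 7.3 kcal/mol off its reaction energy at B3LYP/def2-SVP to estimate the one at B3LYP-D3(BJ)/def2-SVP, allowing 2.1 kcal/mol (how far that span reaches from its median); the margin tells how well the one level can stand in for the other in this class, not how accurate either is. This step by the rule: -23.0 kcal/mol less 7.3 kcal/mol comes to -30.3 kcal/mol, where B3LYP-D3(BJ)/def2-SVP gives -29.0 kcal/mol, 1.3 kcal/mol away, inside the margin.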